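`c1ccc(/[CH:3]=[CH:8]\[CH2:4][SiH3:6])cc1>>c1ccc([C@H:3]([SiH3:6])[CH:8]=[CH2:4])cc1`

`C/[CH:3]=[CH:8]\[CH2:4][SiH3:6]>>C[C@@H:3]([CH:8]=[CH2:4])[SiH3:6]`

Read from left to right, both reactions drawn here are of one class: each is a 1,3-silyl shift of an allylsilane.

Same in both: a chain of three carbons, C4, C8 and C3, with a silyl group (silicon with three hydrogens) on the methylene carbon C4 and a double bond between C8 and C3. Each reactant is an open-chain allylsilane. The drawn changes are the same too: in both reactions Si6-C3 forms and Si6-C4 breaks. The silyl group ends up on the opposite end of the chain, and the middle atom C8 has no bond to silicon on either side of the arrow. C4-C8 rises to a double bond and C8-C3 drops to a single bond.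

The one thing changed is the group on C3: a phenyl ring in the phenyl member, a methyl group in the methyl member. It stands directly on a reacting atom: C3 carries the new bond to silicon.

Each product is again an allylsilane, now with a terminal vinyl group made of C8 and C4. C3 is a stereocentre there, holding hydrogen, the silyl group, the vinyl group and phenyl in the phenyl member's product, methyl in the methyl member's.

The kind of energy and the level stay the same throughout: electronic energy, at B3LYP-D3(BJ)/def2-SVP; the energies in both media rest on the geometries optimised in the gas phase; for either member a barrier is the height above the reactant at its lowest located minimum; two barriers that lie 1.0 kcal/mol or less apart count as too close to call.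

The phenyl member's barrier stands at 48.6 kcal/mol and the methyl member's at 51.8 kcal/mol in the gas phase: the phenyl member has the lower barrier, by 3.2 kcal/mol.

For the phenyl member the barrier in a conductor-like polarizable continuum model of acetonitrile is 47.7 kcal/mol, for the methyl member it is 51.3 kcal/mol; the phenyl member's is the lower by 3.6 kcal/mol.

With the change of medium the phenyl member's barrier moves by -0.9 kcal/mol and the methyl member's by -0.5 kcal/mol; taken as the methyl member's barrier less the phenyl member's, the gap is +3.2 kcal/mol in the gas phase and +3.6 kcal/mol in the conductor-like model of acetonitrile, a move of 0.4 kcal/mol.

Across 257 counted pairs of 198 reactions in this class, 1.1 kcal/mol is the median size of a barrier's move and 0.3 kcal/mol that of a gap's; eight of ten gaps move by 0.9 kcal/mol or less; where the gap is called in the gas phase, in 166 pairs, the order holds in the conductor-like model of acetonitrile in 160, turns in none and is too close to call in 6; this pair is one of those counted.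

Turning to a further pair of the class, the gap in the gas phase carries over to the conductor-like model of acetonitrile as it is, within 0.9 kcal/mol in eight cases of ten; a barrier by itself moves by 1.1 kcal/mol in the median, at least twice as far as a gap (0.3 kcal/mol); these numbers are on the change of medium alone, not on how true the continuum model is.

The gap of this pair moves by 0.4 kcal/mol, which lies within the 0.9 kcal/mol that covers eight cases of ten; the phenyl member has the lower barrier in the gas phase and in the conductor-like model of acetonitrile alike: the order holds.

How often such an estimate holds was counted on some computed cases of the class; for further cases it may hold less often.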